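A sceptic begins with what is certainly on the page. Here is the step: `COC(OC)C(=O)[N:5]1[CH:3]=[CH:9][CH2:6]1>>COC(OC)C(=O)/[N:5]=[CH:3]/[CH:9]=[CH2:6]`. The drawn reactant holds a ring of four atoms, one nitrogen and three carbons. N5 carries a carbonyl group, and the carbon next to that carbonyl bears two methoxy groups and one hydrogen. C3 and C9 each carry one hydrogen and share the double bond of the ring, while C6 is a methylene carbon joined to N5 and C9.

As drawn, from left to right, this step is a ring opening of N-acyl-2-azetines to N-acyl-1-azadienes.

What must change between the two drawings? N5-C6 breaks. N5-C3 rises to a double bond, C9-C6 rises to a double bond, and C3-C9 drops to a single bond. In the product, N5, C3, C9 and C6 form an open chain, and the carbonyl group remains on N5.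

None of this says what the step costs, and a cost has to come from some level of theory. The saddle point and the minima on both sides were optimised at B3LYP-D3(BJ)/def2-SVP, and every other level here is a single point on those structures. What, then, has to be known? How high does the saddle point stand above the reactant? How far does that number differ from level to level? And where does the product stand against the reactant at each level?

Any number needs its terms: the level is B3LYP-D3(BJ)/def2-SVP in the gas phase, the energies are given in electronic energy and a barrier is counted from the reactant at its lowest located minimum, unless something else is named.

Begin with the level that keeps the basis set of the geometry's own level and changes the functional. From B3LYP-D3(BJ)/def2-SVP to ωB97X-D/def2-SVP//B3LYP-D3(BJ)/def2-SVP the barrier, counted from the reactant at its lowest located minimum, rises by 5.6 kcal/mol; both barriers are in electronic energy in the gas phase. The next level changes functional and basis set alike. From B3LYP-D3(BJ)/def2-SVP to PBE0-D3(BJ)/def2-TZVP//B3LYP-D3(BJ)/def2-SVP the barrier, counted from the reactant at its lowest located minimum, rises by 1.7 kcal/mol; both barriers are in electronic energy in the gas phase. One level remains, with another functional and another basis set again. From B3LYP-D3(BJ)/def2-SVP to M06-2X/6-311+G(d,p)//B3LYP-D3(BJ)/def2-SVP the barrier, counted from the reactant at its lowest located minimum, rises by 2.9 kcal/mol; both barriers are in electronic energy in the gas phase.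

A shift is a difference, and the sceptic also wants the barriers themselves. The count begins with a barrier of 35.9 kcal/mol in electronic energy above the reactant at its lowest located minimum at B3LYP-D3(BJ)/def2-SVP in the gas phase. Beside it stands a barrier of 41.5 kcal/mol in electronic energy above the reactant at its lowest located minimum at ωB97X-D/def2-SVP//B3LYP-D3(BJ)/def2-SVP in the gas phase. Next comes a barrier of 37.6 kcal/mol in electronic energy above the reactant at its lowest located minimum at PBE0-D3(BJ)/def2-TZVP//B3LYP-D3(BJ)/def2-SVP in the gas phase. The remaining level brings a barrier of 38.8 kcal/mol in electronic energy above the reactant at its lowest located minimum at M06-2X/6-311+G(d,p)//B3LYP-D3(BJ)/def2-SVP in the gas phase.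

That leaves the other end of the path, where the ring is gone. What does the open chain come to, measured against the ring? The calculation places the step at a reaction energy of -9.6 kcal/mol in electronic energy between the reactant and the product, each at its lowest located minimum at B3LYP-D3(BJ)/def2-SVP in the gas phase. The same structures give a reaction energy of -4.3 kcal/mol in electronic energy between the reactant and the product, each at its lowest located minimum at ωB97X-D/def2-SVP//B3LYP-D3(BJ)/def2-SVP in the gas phase. Next stands a reaction energy of -6.5 kcal/mol in electronic energy between the reactant and the product, each at its lowest located minimum at PBE0-D3(BJ)/def2-TZVP//B3LYP-D3(BJ)/def2-SVP in the gas phase. The remaining level brings a reaction energy of -7.5 kcal/mol in electronic energy between the reactant and the product, each at its lowest located minimum at M06-2X/6-311+G(d,p)//B3LYP-D3(BJ)/def2-SVP in the gas phase.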